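`Cc1cccc([C:4]#[N+:5][S-:9])c1.CO[C:8]#[CH:2]`

On the nitrile carbon C4 of `Cc1cccc([C:4]#[N+:5][S-:9])c1` sits a benzene ring that carries a methyl group meta to C4, and on the alkyne carbon C8 of `CO[C:8]#[CH:2]` sits a methoxy group, bonded through its oxygen. The product drawn from these two molecules is `CO[c:8]1[c:4](-c2cccc(C)c2)[n:5][s:9][cH:2]1`. As drawn, from left to right, this step is a 1,3-dipolar cycloaddition of a nitrile sulfide to an alkyne. In the nitrile sulfide, C4 is triply bonded to N5; N5 carries the formal positive charge, and the terminal sulfur S9 carries the formal negative charge. The other reactant is methoxyacetylene, a terminal alkyne in which C8 and C2 share the triple bond and C2 bears the sole alkyne hydrogen. The product is an isothiazole, a five-membered ring of C8, C4, N5, S9 and C2 that is drawn with no formal charges. Two bonds are new on the product side: C4-C8 joins the aryl-bearing carbon to the methoxy-bearing carbon, and S9-C2 joins the sulfur to the hydrogen-bearing carbon. No atom leaves either reactant. The product holds no triple bond: C4 and N5 stand next to each other in the ring, as do C8 and C2. The comparison is of electronic energies in the gas phase; the geometries come from B3LYP-D3(BJ)/def2-SVP and stay the same at both levels; a reaction energy is the difference between the separate, relaxed molecules of the two sides. The reaction energy of this step is -85.4 kcal/mol at B3LYP-D3(BJ)/def2-SVP, -91.5 kcal/mol at ωB97M-V/def2-TZVP; that is a shift of -6.1 kcal/mol. For this class (396 counted steps), the median shift is -6.5 kcal/mol, with eight of ten between -8.3 kcal/mol and -4.7 kcal/mol; among those counted, this step lies inside that span. On a further step of the class, take 6.5 kcal/mol off its reaction energy at B3LYP-D3(BJ)/def2-SVP to estimate the one at ωB97M-V/def2-TZVP, usually to within 1.8 kcal/mol, as far as that span reaches from the median; what the margin covers is the shift's spread among the counted steps, not the error of either level. Applied to this step, the rule turns -85.4 kcal/mol into -91.9 kcal/mol (less 6.5 kcal/mol), against -91.5 kcal/mol at ωB97M-V/def2-TZVP, 0.4 kcal/mol away, inside the margin.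

How often such an estimate holds was counted on some computed cases of the class; for further cases it may hold less often.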